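Student: In `C[C:8](c1ccccc1)=[N+:9]=[N-:4].N#C[C:6]#[CH:2]>>C[C@@:8]1(c2ccccc2)[N:9]=[N:4][C:6](C#N)=[CH:2]1`, which bonds have to be made and which broken?

Tutor: Two bonds have to be made, C8-C2 and N4-C6. As drawn, from left to right, this step is a 1,3-dipolar cycloaddition of a diazo compound to an alkyne. None has to break outright: C8-N9 drops to a single bond, and C2-C6, triple in the alkyne, is double in the product. Now take the molecules one at a time. The diazo compound `C[C:8](=[N+:9]=[N-:4])c1ccccc1` has a chain of three atoms, C8, N9 and N4. C8 carries a methyl group and a phenyl group and is double-bonded to N9, N9 bears the formal plus charge, and the end atom N4 bears the formal minus charge. Its partner `[CH:2]#[C:6]C#N` is an alkyne with a cyano group on C6 and a hydrogen on C2. The new bond C8-C2 joins the substituted carbon of the diazo compound to the hydrogen-bearing alkyne carbon, and the new bond N4-C6 joins the end nitrogen to the cyano-bearing carbon. The product `C[C@:8]1(c2ccccc2)[CH:2]=[C:6](C#N)[N:4]=[N:9]1` is a neutral ring of five atoms, C8, N9, N4, C6 and C2, with a nitrogen-nitrogen double bond in it. C8 there has single bonds to the methyl group, the phenyl group, N9 and C2, and it is drawn with one defined configuration.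

By reaction energy is meant the difference between the separate, relaxed molecules of the two sides; one set of geometries, optimised at B3LYP-D3(BJ)/def2-SVP, serves both levels; the comparison is of electronic energies in the gas phase. This step's reaction energy reads -46.9 kcal/mol at B3LYP-D3(BJ)/def2-SVP and -42.9 kcal/mol at B3LYP-D3(BJ)/def2-TZVP, a shift of +4.0 kcal/mol. In this class, with 479 steps counted, the shift has a median of +5.4 kcal/mol, eight of ten from +4.5 kcal/mol to +7.5 kcal/mol; this step, one of those counted, lies under that span. As to a further step of the class, the class's rule gives its reaction energy at B3LYP-D3(BJ)/def2-TZVP as the one at B3LYP-D3(BJ)/def2-SVP plus 5.4 kcal/mol, allowing 2.1 kcal/mol (how far the span above reaches from its median); that margin is on the change of level alone. On this step: -46.9 kcal/mol plus 5.4 kcal/mol gives -41.5 kcal/mol; the calculation at B3LYP-D3(BJ)/def2-TZVP has -42.9 kcal/mol, a gap of 1.4 kcal/mol, inside the margin; since the margin is the span's longer side, a step beyond the end nearer the median can still lie inside it. B3LYP-D3(BJ)/def2-TZVP puts this step's reaction energy too high: on the same geometries ωB97M-V/def2-TZVP gives -53.6 kcal/mol.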